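`O=c1o[cH:3][cH:4][c:5](C(F)(F)F)[cH:9]1.[CH:1]#[CH:7]>>O=C1O[C@@H:3]2[CH:4]=[C:5](C(F)(F)F)[C@H:9]1[CH:1]=[CH:7]2`

`O=c1o[cH:3][cH:4][c:5](C(F)(F)F)[cH:9]1.CO[C:7]#[CH:1]>>CO[C:7]1=[CH:1][C@@H:9]2C(=O)O[C@H:3]1[CH:4]=[C:5]2C(F)(F)F`

The two reactions shown share their class: either one, taken from left to right as drawn, is a Diels-Alder reaction of a 2-pyrone with an alkyne.

Same in both: the pyrone partner, with its labelled ring atoms C3, C4, C5 and C9, and the pair of new bonds. Left-hand side of each reaction: two molecules, the pyrone, which carries the trifluoromethyl group on C5, and an alkyne with C1 and C7 as its triply bonded carbons. Right-hand side: one molecule, a bicycle. C9-C1 forms and C3-C7 forms, for the hydrogen member and the methoxy member alike. The right-hand side has a new six-membered carbon ring. That ring runs through C3, C4, C5, C9, C1 and C7. C3 and C9 are now bridgeheads. Three bridges link them: C4 and C5; C7 and C1; the ring oxygen and the carbonyl carbon. No pair of bonded atoms comes apart. With the pyrone drawn in alternating bonds, C4-C3 drops to a single bond, C9-C5 drops to a single bond and C5-C4 rises to a double bond. C1-C7, triple on the left-hand side, is a double bond on the right-hand side. The one changed group is the substituent on C7: a hydrogen atom in the hydrogen member, a methoxy group in the methoxy member. On the left-hand side it sits on the alkyne carbon C7. On the right-hand side it sits on that same C7, an atom with a new bond, next to the bridgehead C3.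

A reaction energy is, for both members, the difference between the separate, relaxed molecules of the two sides, left-hand side subtracted from right-hand side; the same structures, those optimised in the gas phase, are used in both media; reaction energies are ranked with their signs, the more negative being the lower, and not ranked at 1.0 kcal/mol or less apart; neither the kind of energy nor the level changes: each number is an electronic reaction energy at B3LYP-D3(BJ)/def2-SVP.

In the gas phase the reaction energy of the hydrogen member is -40.4 kcal/mol and that of the methoxy member -49.2 kcal/mol; the two differ by 8.8 kcal/mol, with the methoxy member the lower.

For the reaction energy in a conductor-like polarizable continuum model of acetonitrile the calculation returns -38.9 kcal/mol for the hydrogen member and -47.5 kcal/mol for the methoxy member, so that the methoxy member lies 8.6 kcal/mol lower.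

The methoxy member's reaction energy less the hydrogen member's equals the energy of an exchange on paper, in which the methoxy member's reaction runs forwards and the hydrogen member's backwards.

Between the gas phase and the conductor-like model of acetonitrile the shifts in reaction energy are +1.5 kcal/mol for the hydrogen member, +1.7 kcal/mol for the methoxy member; the difference reads -8.8 kcal/mol in the gas phase and -8.6 kcal/mol in the conductor-like model of acetonitrile and so changes by 0.2 kcal/mol.

The count for this class covers 533 pairs built from 315 reactions: this change of medium shifts a reaction energy by 2.0 kcal/mol and the difference within a pair by 0.5 kcal/mol, median sizes; in eight pairs out of ten the difference changes by at most 0.9 kcal/mol; ranking is possible in the gas phase for 414 pairs: in the conductor-like model of acetonitrile the ranking comes out the same in 383, opposite in none, too close to call in 31; that count includes this pair.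

In the case of one more pair from this class, carry the difference in the gas phase over unchanged; eight times out of ten the difference in the conductor-like model of acetonitrile lies within 0.9 kcal/mol of that; of the 414 ranked pairs the ranking survives in 383; for a single reaction energy the median shift is 2.0 kcal/mol, two times the difference's 0.5 kcal/mol or more; agreement between the two settings is counted; the accuracy of the continuum model is a separate matter.

This pair: a change of 0.2 kcal/mol in the difference, within the 0.9 kcal/mol that covers eight pairs in ten; the methoxy member stays the lower member, in the gas phase and in the conductor-like model of acetonitrile.

How often such an estimate holds was counted on some computed cases of the class; for further cases it may hold less often.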